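Which bonds have to be made and broken in `C=C/[CH:4]=[N+:9](/C)[O-:7].FC(F)(F)[N:5]=[CH2:2]>>C=C[C@@H:4]1[N:9](C)[O:7][CH2:2][N:5]1C(F)(F)F`?

The step drawn here, read from left to right, is a 1,3-dipolar cycloaddition of a nitrone to an imine.

Two bonds form: C4-N5 joins the nitrone carbon to the imine nitrogen, and O7-C2 joins the nitrone oxygen to the imine carbon. No bond breaks as drawn. C4-N9 drops to a single bond, and N5-C2 drops to a single bond.

What is the nitrone on the left? C4 carries one hydrogen and a vinyl group and is double-bonded to N9. N9 bears a methyl group and O7, with a formal positive charge on N9 and a formal negative charge on O7.

What is its partner? The imine is a small molecule: C2, a methylene end, is double-bonded to N5, and N5 bears the trifluoromethyl group.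

What stands on the right? There is one molecule, a five-membered ring. The nitrone brings three of its atoms, C4, N9 and O7, and the imine brings two, C2 and N5. The ring carries no formal charges. C4 is a stereocentre, drawn as one configuration, and it lies between N9 and N5.

The geometries come from B3LYP-D3(BJ)/def2-SVP and stay the same at both levels; by reaction energy is meant the difference between the separate, relaxed molecules of the two sides; the energies are electronic, in the gas phase.

At B3LYP/def2-SVP this step's reaction energy is -13.7 kcal/mol; at B3LYP-D3(BJ)/def2-SVP it is -21.2 kcal/mol: a shift of -7.5 kcal/mol.

Among the 73 steps counted for this class, the shift has its median at -7.5 kcal/mol; -8.5 kcal/mol to -6.2 kcal/mol holds eight of ten; among those counted, this step lies inside that span.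

Given a further step of the class, take 7.5 kcal/mol off the value at B3LYP/def2-SVP, and the result estimates its reaction energy at B3LYP-D3(BJ)/def2-SVP, with a margin of 1.3 kcal/mol, as far as that span reaches from the median; the margin tells how well the one level can stand in for the other in this class, not how accurate either is.

Worked on this step, -13.7 kcal/mol less 7.5 kcal/mol makes -21.2 kcal/mol: the value at B3LYP-D3(BJ)/def2-SVP, to the tenth.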